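Two bonds have to be made in `C=C/[CH:8]=[N+:6](/C)[CH2-:4].N#CC[CH:9]=[CH2:1]>>C=C[C@H:8]1[N:6](C)[CH2:4][CH2:1][C@@H:9]1CC#N`: C8-C9 and C4-C1. Nothing has to be broken outright as drawn: C8-N6 drops to a single bond and C9-C1 drops to a single bond. The step drawn here, read from left to right, is a 1,3-dipolar cycloaddition of an azomethine ylide to an alkene. The ylide, `C=C/[CH:8]=[N+:6](\[CH2-:4])C`, is a chain of three heavy atoms, C8, N6 and C4, and it carries formal charges as drawn: plus on N6, minus on C4. C8 is a carbon with one hydrogen, double-bonded to N6, and it also bears a vinyl group. N6 bears a methyl group beside its two chain neighbours. C4 is a methylene end with two hydrogens, singly bonded to N6. The alkene, `[CH2:1]=[CH:9]CC#N`, has its double bond between C9 and C1. C1 is the terminal methylene end, with two hydrogens. C9 bears one hydrogen and a cyanomethyl group, whose methylene carbon stands between C9 and the cyano group. Neither the vinyl group on C8 nor the cyano group is among the bonds that change. C8 meets C9, the alkene carbon that bears the substituent, and C4 meets C1, the terminal one. The transition state in the calculation is endo, and at that saddle point the reacting atoms form a ring of five atoms. The product `C=C[C@@H:8]1[C@@H:9](CC#N)[CH2:1][CH2:4][N:6]1C` has a new five-membered ring of C8, N6, C4, C1 and C9, and it is neutral, with a tertiary amine at N6 that keeps its methyl group. C8 now bears the vinyl group and one hydrogen, C9 the cyanomethyl group and one hydrogen, and both are stereocentres; C4 and C1 are ring methylene carbons. The geometries come from B3LYP-D3(BJ)/def2-SVP; the barriers, electronic energies in the gas phase, count from the complex of the two partners. The two molecules first bind to a complex that lies 8.5 kcal/mol below them at B3LYP-D3(BJ)/def2-SVP; the saddle point lies above that complex and 3.3 kcal/mol below the separated molecules: hence the barriers here count from the complex. Keep basis-set superposition in mind: with a double-zeta basis, partners that sit close use each other's basis functions, so the complex and the saddle point both come out a few kcal/mol too low relative to the separated molecules. 5.2 kcal/mol at B3LYP-D3(BJ)/def2-SVP, 6.3 kcal/mol at ωB97M-V/def2-TZVP: this step's barrier moves by +1.1 kcal/mol between the two. The class's own record, 308 steps computed alike: a median move of +1.5 kcal/mol, eight of ten from +0.4 kcal/mol to +2.5 kcal/mol: this step lies inside that span. For a next step of this class computed alike: add the class's median to the barrier at B3LYP-D3(BJ)/def2-SVP and allow for 1.1 kcal/mol: in eight of ten or more of these steps the sum lay that near the barrier at ωB97M-V/def2-TZVP. On this step itself 5.2 kcal/mol with the median added gives 6.7 kcal/mol, 0.4 kcal/mol from the 6.3 kcal/mol at ωB97M-V/def2-TZVP: within that allowance; without the median added the miss is 1.1 kcal/mol; this step is one of the 308 steps counted.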